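A formyl group hopping from oxygen to carbon while a three-membered ring opens: that is what the forecaster pictured on seeing the two structures. I keep that thought in mind and read the drawings myself.

The reactant is `C=[C:4]1O[C:7]1(N)[O:8][CH:9]=O`. The small ring holds C4, an oxygen and C7. C4 carries an exocyclic methylene group. C7 carries an amino group and O8, and O8 carries the formyl carbon C9. The product is `C=[C:4](O[C:7](N)=[O:8])[CH:9]=O`. The small ring is gone. I list the changes. C7-C4 breaks. C9-O8 breaks. C4-C9 forms. C7-O8 rises to a double bond. The four reacting atoms C4, C7, O8 and C9 close a ring of four at the transition state.

Now the forecaster's reasoning. The forecaster thought that a four-membered exchange of this kind would ordinarily be costly. It reasoned that several features should bring the cost down. The ring bond was thought to be weak, so the forecaster expected it to give way easily. The forecaster argued that the exocyclic alkene should let C4 reach for the formyl carbon. It reasoned that the amino group on C7 would support the developing carbonyl there and would help the ring bond to cleave. The forecaster assumed that the formyl carbon could accept the incoming electrons and let O8 go. The forecaster judged that the product should be the more stable side by a wide margin, with the small ring opened and a carbamate and a conjugated aldehyde in place. Weighing that push, the forecaster expected a central transition state. The ring bond should be stretched there but not gone, and the new carbon-carbon bond should be long. The barrier was expected to come out below what such an exchange would ordinarily ask.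

I turn to the geometry. At the saddle point the calculation gives 1.78 Å for C7-C4 and 1.59 Å for C9-O8 and 2.08 Å for C4-C9 at the transition state.

Next I ask how far each bond has changed. A word on terms: bond orders are Wiberg bond orders in the IAO basis and charges are IAO charges, at B3LYP-D3(BJ)/def2-SVP on the data set's geometries. The calculation gives C7-C4 with a bond order of 0.40 at the transition state and C4-C9 with a bond order of 0.34. On the formyl-oxygen link: the bond order of C9-O8 at the transition state, 0.63, is larger than that of C7-C4, 0.40. The calculation also gives C7-O8 with a bond order of 1.14 at the transition state. In shares of change: C7-C4 stands at 59% of its change in bond order, and C4-C9 stands at 33% of its change in bond order. On these two bonds at C4: at the transition state, C7-C4 is further along than C4-C9. For the whole set: on average the three forming and breaking bonds stand at 45% of their change in bond order at the transition state.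

The charges come next. The calculation puts C7 with a charge of 0.60 e and O8 with a charge of -0.43 e. It puts C9 with a charge of 0.35 e and C4 with a charge of -0.01 e.

Now I need energies. The convention: energies are given in electronic energy at B3LYP-D3/TZVP in the gas phase, unless something else is named, and a barrier is counted from the reactant as the data set optimised it on its own. The RGD1 data set gives the energies, at B3LYP-D3/TZVP; ours, on the set's geometries, are the bond orders and charges, at B3LYP-D3(BJ)/def2-SVP; the set assigned the saddle point to this reaction with a trained classifier, and it reports no path followed from it at a DFT level. The data set lists this step in the opposite direction: the side told here as the reactant is the one that it lists as the product, and the barrier told here is counted from the data set's own energies of the saddle point and of that side. The calculation gives a barrier of 44.4 kcal/mol in electronic energy at B3LYP-D3/TZVP in the gas phase (above the reactant as the data set optimised it on its own). Between the two sides it gives a reaction energy of -40.3 kcal/mol in electronic energy at B3LYP-D3/TZVP in the gas phase (between the molecules of the two sides, each as the data set optimised it on its own). For the way back it gives an 84.6 kcal/mol reverse barrier in electronic energy at B3LYP-D3/TZVP in the gas phase (above the product as the data set optimised it on its own).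

I go through the verdicts one at a time. On the look of the saddle point: the blind forecast that the transition state would be central holds: the saddle point is central. On the ring bond: the blind forecast of 1.90 Å for C7-C4 at the transition state is 0.12 Å longer than the calculated value and counts as a hit. On the new carbon-carbon bond: the forecast of 2.05 Å for C4-C9 is 0.03 Å shorter than the calculated value and counts as a hit. On the barrier: the blind forecast of 33.0 kcal/mol for the barrier in electronic energy at B3LYP-D3/TZVP in the gas phase (above the reactant as the data set optimised it on its own) lies 11.4 kcal/mol under the calculated value.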